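Which bonds change in the step `CCOC(=O)c1ccc(-[c:2]2[n:7][n:9][n:1](C)[n:4]2)o1>>CCOC(=O)c1ccc([C:2]#[N+:4][N-:1]C)o1.[N:7]#[N:9]`, and how high is its computed barrier? On the reacting atoms of `CCOC(=O)c1ccc(-[c:2]2[n:7][n:9][n:1](C)[n:4]2)o1`, C2 carries a furan ring through a ring carbon next to the furan oxygen, N1 carries a methyl group, and N4, N7 and N9 are bare ring nitrogens. As drawn, from left to right, this step is a loss of dinitrogen from a 2-substituted tetrazole to a nitrile imine.

The tetrazole ring has five members: C2 is bonded to N7 and N4, N1 is bonded to N9 and N4, and N7 is bonded to N9. The second carbon next to the furan oxygen bears an ethyl ester group, and this group is bonded to no reacting atom. Two bonds break: C2-N7 and N1-N9. N7 and N9 depart as dinitrogen, `N#N`, drawn with a triple bond between the two atoms, each of which has the other as its one neighbour. The rest of the molecule is the nitrile imine `CCOC(=O)c1ccc([C:2]#[N+:4][N-:1]C)o1`, an open chain on the furan ring. In it, C2 has two neighbours, the furan carbon and N4, and is drawn with a triple bond to N4. N1 has two neighbours as well, N4 and the methyl carbon. N4 carries a formal positive charge and N1 a formal negative charge.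

Nothing was optimised in a solvent model: the gas-phase geometries are kept, and the energy in such a model is computed on them as they are; as its zero a barrier has the reactant at its lowest located minimum; the level is B3LYP-D3(BJ)/def2-SVP throughout, and the kind of energy is electronic. This step has a barrier of 43.9 kcal/mol in the gas phase and one of 47.6 kcal/mol in a conductor-like polarizable continuum model of acetonitrile: a change of +3.7 kcal/mol. In the class as counted, 274 steps, the median shift of the barrier is +3.0 kcal/mol; eight of ten lie between +1.0 kcal/mol and +3.6 kcal/mol; this step is one of the counted; it lies above that span. With a further step of the class in view, add 3.0 kcal/mol to the value in the gas phase, and the result estimates that step's barrier in the conductor-like model of acetonitrile; that estimate has a margin of 2.0 kcal/mol, the span's greatest distance from the median; the margin is on the shift alone, not on how true the continuum model is; with 2.0 kcal/mol of margin on 3.0 kcal/mol, eight cases of ten share the sign of the shift, while its size runs from +1.0 kcal/mol to +3.6 kcal/mol. For the step at hand, 43.9 kcal/mol plus 3.0 kcal/mol gives 46.9 kcal/mol; the calculation in the conductor-like model of acetonitrile gives 47.6 kcal/mol, so that 0.7 kcal/mol lies between the two, inside the margin; with nothing added the gap would be 3.7 kcal/mol; a step past the span's end nearer the median may still be inside the margin, which goes by the longer side.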